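`[CH:6]#[N+:4][S-:1].c1ccc([C:3]2=[CH:9]CCC2)nc1`

The bonds at stake are C6-N4, the triple bond of `[CH:6]#[N+:4][S-:1]`, and C3-C9, the ring double bond of `c1ccc([C:3]2=[CH:9]CCC2)nc1`. C6-N4 becomes a double bond, C3-C9 drops to a single bond, and two new bonds form, one from C6 and one from S1, to the two ends of C3-C9. In `[CH:6]#[N+:4][S-:1]`, C6 carries a hydrogen and is joined to N4, which bears a formal positive charge, and N4 is joined to S1, which bears a formal negative charge. `[CH:9]1=[C:3](c2ccccn2)CCC1` is a cyclopentene with a pyridyl group on one alkene carbon. That substituted carbon is C3; the other alkene carbon, C9, carries a hydrogen. The chain of C6, N4 and S1 can meet these two carbons in two orientations. Path 1 is `[CH:6]#[N+:4][S-:1].c1ccc([C:3]2=[CH:9]CCC2)nc1>>c1ccc([C@@:3]23CCC[C@@H:9]2[CH:6]=[N:4][S:1]3)nc1`: C6-C9 and S1-C3 form, and C3 ends up carrying S1, the pyridyl group, C9 and a ring methylene. Path 2 is `[CH:6]#[N+:4][S-:1].c1ccc([C:3]2=[CH:9]CCC2)nc1>>c1ccc([C@:3]23CCC[C@H:9]2[S:1][N:4]=[CH:6]3)nc1`: C6-C3 and S1-C9 form, and C3 ends up carrying C6 in place of S1, with S1 on C9. Both products hold one new carbon-carbon bond and one new carbon-sulfur bond, and each has a new five-membered ring fused to the old one.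

How far have the new bonds come at each transition state? How high does each saddle point stand, and can the calculation separate the two? What distinguishes the two structures once they are set side by side?

Bond orders are Wiberg bond orders in the IAO basis and charges are IAO charges, at B3LYP-D3(BJ)/def2-SVP. The approach of C6 to C9 and of S1 to C3 gives C6-C9 at 2.17 Å and S1-C3 at 3.05 Å at the transition state of path 1. The rival pairing of C6 with C3 and of S1 with C9 comes to C6-C3 at 2.22 Å and S1-C9 at 2.76 Å at the transition state of path 2.

The next question is the height of these two saddle points. Energies are given in electronic energy at ωB97M-V/def2-TZVP//B3LYP-D3(BJ)/def2-SVP in the gas phase, unless something else is named, and a barrier is counted from the separated molecules. Set against each other, the barrier in electronic energy above the separated molecules at ωB97M-V/def2-TZVP//B3LYP-D3(BJ)/def2-SVP in the gas phase on path 1, 7.1 kcal/mol, and that on path 2, 6.2 kcal/mol, are about the same. As a gap, the barrier in electronic energy above the separated molecules at ωB97M-V/def2-TZVP//B3LYP-D3(BJ)/def2-SVP in the gas phase of path 2 and that of path 1 lie 0.9 kcal/mol apart, which counts as about the same. On the choice between the two routes, path 2 and path 1 lie too close to name a winner.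

Now the structures themselves. Their place on the reaction coordinate is one question, and the transition state is early in both paths. For the pair C6-C3 and S1-C9, how do the two new bonds compare? C6-C3 and S1-C9 are about equally far along at the transition state of path 2. At the ends of `[CH:6]#[N+:4][S-:1]`, the two paths are about the same in the charge on C6 and the charge on S1, all at the transition state. On path 1 C9 is the atom that meets C6, and on path 2 it is the atom that meets S1. The alkene carbons hold a charge of -0.14 e on C9 at the transition state of path 1 and a charge of 0.01 e on C3. In the rival structure, these two atoms hold a charge of -0.12 e on C9 at the transition state of path 2 and a charge of -0.03 e on C3.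

What of the products? The reaction energy in electronic energy between the separate, relaxed molecules of the two sides at ωB97M-V/def2-TZVP//B3LYP-D3(BJ)/def2-SVP in the gas phase on path 1, -52.3 kcal/mol, and that on path 2, -52.8 kcal/mol, are about the same. The two barriers can also be read at the level of the geometries, where the barrier in electronic energy above the separated molecules at B3LYP-D3(BJ)/def2-SVP in the gas phase on path 1, 1.3 kcal/mol, and that on path 2, 2.1 kcal/mol, are about the same.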